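`COC(=O)[C:9](C)=[N+:5]=[N-:3].CC(=O)OC[C:7]#[C:1]C`

I start with what is drawn. C9 carries a methyl group and a methyl ester group, and it is bonded to N5, with N3 at the end of the chain. In the other molecule C1 carries a methyl group, and C7 carries the acetoxymethyl group. The reaction as drawn is `COC(=O)[C:9](C)=[N+:5]=[N-:3].CC(=O)OC[C:7]#[C:1]C>>COC(=O)[C@:9]1(C)[N:5]=[N:3][C:7](COC(C)=O)=[C:1]1C`. C9 joins C1 and N3 joins C7, so two bonds form and a ring of five atoms closes. C9 keeps its methyl and ester groups. C9-N5 drops to a single bond, and C1-C7 drops from a triple to a double bond. The step drawn here, read from left to right, is a 1,3-dipolar cycloaddition of a diazo compound to an alkyne.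

How high should this go? One would expect the ester on C9 to make the dipole the accepting partner. The forecaster judged that the alkyne would offer no strong push. The forecaster reasoned that an internal alkyne would need a little more than a terminal one, and that it would have to bend at both carbons. The s-trans ester was thought to lie somewhat above the best path. For the energy of the whole step, the forecaster reasoned that trading pi bonds for new sigma bonds would be strongly favourable. The forecaster thought that the quaternary C9 would deny the ring some stabilisation.

Now I need a convention. Here it is: unless the sentence names something else, read every energy as electronic energy at ωB97M-V/def2-TZVP on geometries from B3LYP-D3(BJ)/def2-SVP in the gas phase and every barrier as measured from the separated molecules. I begin with the bare climb. The calculation finds a 17.8 kcal/mol barrier at ωB97M-V/def2-TZVP//B3LYP-D3(BJ)/def2-SVP in the gas phase, in electronic energy, above the separated molecules. The blind forecast of 19.0 kcal/mol for the barrier in electronic energy above the separated molecules at ωB97M-V/def2-TZVP//B3LYP-D3(BJ)/def2-SVP in the gas phase was 1.2 kcal/mol too high, which counts as a hit.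

I go through the kinds of energy one at a time. With the zero-point term I write down a 19.2 kcal/mol barrier at ωB97M-V/def2-TZVP//B3LYP-D3(BJ)/def2-SVP in the gas phase, in electronic energy with zero-point energy, above the separated molecules. Enthalpy is next, and there I have an 18.3 kcal/mol barrier at ωB97M-V/def2-TZVP//B3LYP-D3(BJ)/def2-SVP in the gas phase, in enthalpy, above the separated molecules. Free energy comes after that, as a 35.1 kcal/mol barrier at ωB97M-V/def2-TZVP//B3LYP-D3(BJ)/def2-SVP in the gas phase, in free energy (harmonic, 1 atm), above the separated molecules. The Grimme treatment of the low modes gives a 34.6 kcal/mol barrier at ωB97M-V/def2-TZVP//B3LYP-D3(BJ)/def2-SVP in the gas phase, in free energy (low modes after Grimme, 1 atm), above the separated molecules.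

One more choice remains. The standard state of a dissolved species is the reference concentration at which its free energy is quoted, conventionally molar. On that scale I note a 33.2 kcal/mol barrier at ωB97M-V/def2-TZVP//B3LYP-D3(BJ)/def2-SVP in the gas phase, in free energy (harmonic, 1 M), above the separated molecules. With the Grimme low modes it reads as a 32.7 kcal/mol barrier at ωB97M-V/def2-TZVP//B3LYP-D3(BJ)/def2-SVP in the gas phase, in free energy (low modes after Grimme, 1 M), above the separated molecules.

Now the starting point. The two partners can meet first and form a complex, and I can count from there. That count gives a 26.9 kcal/mol barrier at ωB97M-V/def2-TZVP//B3LYP-D3(BJ)/def2-SVP in the gas phase, in electronic energy, above the complex of the two partners. I commit to both zeros and keep them apart. Next I want the distance between them. Counted from the complex of the two partners the barrier in electronic energy at B3LYP-D3(BJ)/def2-SVP in the gas phase is 13.0 kcal/mol higher than counted from the separated molecules. Keep basis-set superposition in mind: with a double-zeta basis, partners that sit close use each other's basis functions, so the complex and the saddle point both come out a few kcal/mol too low relative to the separated molecules.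

Where does the step lead? I take the ends of the path first. The path shows a -43.3 kcal/mol reaction energy at ωB97M-V/def2-TZVP//B3LYP-D3(BJ)/def2-SVP in the gas phase, in electronic energy, between the minima at the two ends of the path. The geometry method has a -36.0 kcal/mol reaction energy at B3LYP-D3(BJ)/def2-SVP in the gas phase, in electronic energy, between the minima at the two ends of the path. The separate molecules give a -52.3 kcal/mol reaction energy at ωB97M-V/def2-TZVP//B3LYP-D3(BJ)/def2-SVP in the gas phase, in electronic energy, between the separate, relaxed molecules of the two sides. The blind forecast of -41.0 kcal/mol for the reaction energy in electronic energy between the separate, relaxed molecules of the two sides at ωB97M-V/def2-TZVP//B3LYP-D3(BJ)/def2-SVP in the gas phase was 11.3 kcal/mol too high.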